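A: Look at the groups around the reacting atoms in `C(n1c(C(N)=O)c([c:7]n1)N(C(=O)c1ccc(o1)Cn1c(C)cc(n1)C)C[CH:1]=[CH2:6])C>>c1(C(N)=O)c2[c:7](nn1CC)[C@H:1]([CH2:6])CN2C(=O)c1oc(cc1)Cn1c(cc(n1)C)C`. C7 is a ring carbon bearing no hydrogen, and it lies between a ring nitrogen and the ring carbon that holds the amide nitrogen.

B: What does that amide nitrogen carry?

A: A carbonyl group joined to a furan ring, and a methylene group joined to C1. C1 has one hydrogen and a double bond to the terminal C6.

B: Which bonds change between the two drawings?

A: C1-C7 forms, and C6-C1 becomes a single bond. No bond breaks as drawn. In the product, C6 is a methylene carbon with an unpaired electron, attached to C1. In kind, the step is an attack of an aryl radical on an allyl group that makes a five-membered ring.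

B: How far apart are C1 and C7 at the transition state, and how long is C6-C1 there?

A: The computed structure has a C1-C7 separation of 2.20 Å in the transition state and C6-C1 at 1.36 Å in the transition structure.

B: And what do the two sides show for these bonds?

A: For the double bond of the reactant and its single-bond counterpart in the product, there is C6-C1 at 1.32 Å at the path's reactant end and C6-C1 at 1.48 Å at the path's end. The new bond has a C1-C7 separation of 1.51 Å at the product end.

B: How high is the barrier?

A: For the energies, values are gas-phase free energy (1 atm, 298 K, low modes treated after Grimme), counted from the starting minimum. OrbMol v2 (a neural network potential) yielded energies and coordinates. This step has a barrier of 9.0 kcal/mol. A single starting conformer lies behind the barrier.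

B: Where does the step finish?

A: The computation yields a reaction energy that comes to -24.3 kcal/mol between the path's two minima. The potential imitates ωB97M-V/def2-TZVPD.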